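What does the barrier of this step come to in two kinds of calculation on one set of geometries, and what do I allow for on a next step of its kind?

Let us take it slowly and begin with the drawing: `C[Si](C)(C)O/[CH:4]=[CH:5]/[CH:7]=[CH:6]\[CH:1]=[CH2:3]>>C[Si](C)(C)O[C@H:4]1[CH2:3][CH:1]=[CH:6][CH:7]=[CH:5]1`. A trimethylsilyloxy group sits on C4, joined through its oxygen, and C4 also carries one hydrogen. C5, next to it, carries one hydrogen and no substituent. At the other end of the chain stands C3, a methylene end with two hydrogens, and its neighbour C1 carries one hydrogen. The step drawn here, read from left to right, is a 6 pi electrocyclic ring closure.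

The reactant is an open chain of six carbons, running C4, C5, C7, C6, C1, C3. Double and single bonds alternate along it: C5-C4, C6-C7 and C3-C1 are drawn double, C7-C5 and C1-C6 are drawn single. The double bond C6-C7 is drawn cis, with C5 and C1 on one side, and C5-C4 is drawn trans.

The two chain ends, C3 and C4, are joined: C3-C4 forms, the one new sigma bond of the step, and no bond breaks. The other five bonds of the chain change order. C3-C1 drops to a single bond, C6-C7 drops to a single bond, and C5-C4 drops to a single bond. C1-C6 rises to a double bond, and C7-C5 rises to a double bond.

The product, `C[Si](C)(C)O[C@@H:4]1[CH:5]=[CH:7][CH:6]=[CH:1][CH2:3]1`, is a six-membered carbon ring with two double bonds. In it C3 is a ring methylene, and C4 is a saturated ring carbon bearing one hydrogen and the trimethylsilyloxy group, a stereocentre as drawn.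

Geometries from B3LYP-D3(BJ)/def2-SVP; on them electronic energies in the gas phase, barriers from the reactant at its lowest located minimum. -5.5 kcal/mol: by so much this step's barrier moves from B3LYP/def2-SVP, 30.5 kcal/mol, to B3LYP-D3(BJ)/def2-SVP, 25.0 kcal/mol. The 171 steps of its class computed alike show -1.5 kcal/mol in the median for that change, eight of ten between -3.3 kcal/mol and -1.0 kcal/mol: this step lies under the lower end of that span. Add the class's median to a barrier at B3LYP/def2-SVP: in eight of ten or more of these steps the sum lay within 1.8 kcal/mol of the barrier at B3LYP-D3(BJ)/def2-SVP; on a next step of the class allow for as much. Held against this step: the sum, 29.0 kcal/mol, lies 4.0 kcal/mol from the barrier at B3LYP-D3(BJ)/def2-SVP, 25.0 kcal/mol: outside the allowance.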